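A synthetic chemist starts from the drawing, and so did the forecaster here. It could see the two molecules, the bonds that change, the level and the medium. It could not see a single number from the calculation. The step as drawn is `N#Cc1ccc([N:7]=[N+:4]=[N-:1])cc1.FC(F)(F)OC[C:2]#[CH:6]>>N#Cc1ccc(-[n:7]2[n:4][n:1][cH:6][c:2]2COC(F)(F)F)cc1`. The step drawn here, read from left to right, is a 1,3-dipolar cycloaddition of an azide to an alkyne. Partner A is `N#Cc1ccc([N:7]=[N+:4]=[N-:1])cc1`, which bears N1, N4 and N7, and partner B is `[CH:6]#[C:2]COC(F)(F)F`, which bears C2 and C6.

Reading the drawing is straightforward. A cyano group stands para to the azide on the benzene ring. N7 is the azide nitrogen joined to that ring, N1 is the terminal nitrogen and N4 stands between them. C6 is the alkyne carbon that carries hydrogen. C2 is the alkyne carbon that carries the trifluoromethoxymethyl arm, in which an oxygen links a methylene group to a trifluoromethyl group. N7-C2 and N1-C6 are the two new bonds, and they close the chain of three nitrogens and the two alkyne carbons into one ring. C2-C6 is drawn triple in partner B and double in the product. The aryl group stays on N7, and the arm stays on C2.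

The forecaster reasoned that the cyano group pulled electron density out of the azide. It reasoned that the arm on C2 withdrew electrons inductively without conjugating. It concluded that both partners were somewhat electron-poor. The forecaster expected no strong donor and acceptor pairing to assist the approach. From there it guessed a figure for the barrier above the complex of the two partners. The forecaster reasoned that N1-C6 was the less hindered bond and that it should be the shorter one. N7-C2 should be the longer one because the aryl group on N7 and the arm on C2 would get in each other's way. The forecaster reasoned that both distances would stay far from the final ring bond lengths. It expected a strongly exothermic step because two pi bonds would be traded for two sigma bonds and a new ring. It concluded that the transition state should be early.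

Now the calculation. Along the computed route, the path runs in one stage. The optimised structure has an N7-C2 distance of 2.26 Å at the transition state. The forecast of 2.32 Å for N7-C2 was 0.06 Å too long, which counts as a hit. The other forming bond shows an N1-C6 distance of 2.08 Å. The forecast of 2.18 Å for N1-C6 was 0.10 Å too long, which counts as a hit.

Next comes the price of getting there. Energies are given in electronic energy at ωB97M-V/def2-TZVP//B3LYP-D3(BJ)/def2-SVP in the gas phase and a barrier is counted from the complex of the two partners, unless something else is named. Bending each partner into its saddle-point shape is the cost to look at here. The 18.9 kcal/mol of electronic energy to distort partner A, the 8.7 kcal/mol of electronic energy to distort partner B and the electronic interaction energy of -16.3 kcal/mol between them add up to the barrier of 11.3 kcal/mol in electronic energy above the separated molecules at B3LYP-D3(BJ)/def2-SVP in the gas phase. The same saddle point also gives a 19.1 kcal/mol barrier in electronic energy above the complex of the two partners at B3LYP-D3(BJ)/def2-SVP in the gas phase. One caution: in a basis of this size each partner borrows the other's basis functions once the two are close, which lowers the complex and the transition state by a few kcal/mol against the separated molecules (basis-set superposition). What happens with a solvent around the molecules? Going from the gas phase to a conductor-like polarizable continuum model of toluene at B3LYP-D3(BJ)/def2-SVP, in electronic energy, raises the barrier, counted from the separated molecules, by 1.4 kcal/mol. Going from the gas phase to the SMD (solvation model based on density) continuum model of acetonitrile at B3LYP-D3(BJ)/def2-SVP, in electronic energy, raises the barrier, counted from the separated molecules, by 1.5 kcal/mol. One more barrier remains. The calculation closes this part with a 23.8 kcal/mol barrier in electronic energy above the complex of the two partners at ωB97M-V/def2-TZVP//B3LYP-D3(BJ)/def2-SVP in the gas phase. The blind forecast of 27.0 kcal/mol for the barrier in electronic energy above the complex of the two partners at ωB97M-V/def2-TZVP//B3LYP-D3(BJ)/def2-SVP in the gas phase was 3.2 kcal/mol too high.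

Across the step the calculation has a reaction energy that comes to -66.4 kcal/mol in electronic energy between the minima at the two ends of the path at ωB97M-V/def2-TZVP//B3LYP-D3(BJ)/def2-SVP in the gas phase. The frontier orbitals come next. The gap from the HOMO of partner B to the LUMO of partner A at B3LYP-D3(BJ)/def2-SVP, 5.9 eV, is smaller than the gap from the HOMO of partner A to the LUMO of partner B at B3LYP-D3(BJ)/def2-SVP, 6.9 eV.

That leaves the look of the saddle point itself. Bond orders are Wiberg bond orders in the IAO basis and charges are IAO charges, at B3LYP-D3(BJ)/def2-SVP. In the charge count, partner B has given up 0.05 e of charge at the transition state and partner A has taken up 0.05 e of charge at the transition state. The forming bonds show an N7-C2 bond order of 0.25 at the transition state and an N1-C6 bond order of 0.35. On the old multiple bonds the calculation has an N4-N1 bond order of 2.11 and a C2-C6 bond order of 2.51. N7-C2 has covered 20% of the way to its product bond order, and N1-C6 has covered 25% of the way to its product bond order. On average the two forming bonds stand at 23% of their change in bond order. The calculation also assigns a synchronicity of 0.89 at the transition state. On the position of the saddle point along the path, the blind forecast that the transition state would be early holds: the transition state is early.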